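What the forecaster could see was the drawing of one step and the bonds that change in it. It could see no number from any calculation. The drawing is `O=[C:7]=[CH2:2].CS[C:4]#[C:6]C>>CS[C:4]1=[C:6](C)[C:7](=O)[CH2:2]1`. Partner A is `[CH2:2]=[C:7]=O`, which bears C2 and C7, and partner B is `C[C:6]#[C:4]SC`, which bears C4 and C6. The step drawn here, read from left to right, is a [2+2] cycloaddition of a ketene with an alkyne to a cyclobutenone.

The structures alone settle a good deal. Partner A has a carbon-carbon double bond between C2 and C7, and C7 also carries the oxygen through a second double bond. Partner B has a triple bond between C4 and C6, with the methylthio group on C4 and the methyl group on C6. In the drawn product C2 is bonded to C4 and C7 is bonded to C6, so C2-C4 and C7-C6 are the two new bonds, and C2-C7 drops to a single bond while C6-C4 drops to a double bond. The product is a four-membered ring with a carbonyl group, a methylthio group and a methyl group on it, and with one carbon-carbon double bond inside the ring.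

The drawing gives no distances and no energies, and for these the forecaster had to reason. The forecaster reasoned that C7 would be the electrophilic end of partner A. It expected C7 to bond first to the more nucleophilic carbon of partner B. The forecaster argued that sulfur would stabilise positive charge on C4 through lone-pair donation, so that C6 would be the attacking end. It expected a short C7-C6 distance at the transition state, in the range of a forming bond, and it expected C2-C4 to remain long. The forecaster judged that a triple bond would be less polarizable than an electron-rich double bond. It thought that the sulfur would help and that the parent ketene would be a moderate electrophile. These considerations were expected to fix its figure for the barrier. The forecaster reasoned that the ring would be far from closed at the transition state, so it expected that point to be early on the overall reaction coordinate.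

The calculation can now be taken item by item, with the geometry in the lead and the energies at the end. Take the bond to the carbonyl carbon. The optimised structure has C7-C6 measuring 1.58 Å at the transition state. The forecast of 2.10 Å for C7-C6 is 0.52 Å longer than the calculated value. Now the bond to the methylene end. Here the calculation has C2-C4 measuring 2.63 Å. The forecast of 2.85 Å for C2-C4 is 0.22 Å longer than the calculated value. For scale, the path ends with C2-C4 measuring 1.53 Å at the product end of the path and C7-C6 measuring 1.48 Å.

How far have the bonds come in electronic terms? The charges are IAO charges and the bond orders are of Wiberg's kind, in the IAO basis, at B3LYP-D3(BJ)/def2-SVP. The optimised structure carries a C2-C4 bond order of 0.26 at the transition state and a C7-C6 bond order of 0.80. The old multiple bonds show a C2-C7 bond order of 1.41 and a C6-C4 bond order of 1.94. C2-C4 has made 26% of its change in bond order, and C7-C6 has made 76% of its change in bond order. The two forming bonds have made 51% of their change in bond order on average. The blind forecast that the transition state would be early does not hold: this is a central transition state.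

Which pair of frontier orbitals lies closest? Partner A has the HOMO of partner A at -6.7 eV at B3LYP-D3(BJ)/def2-SVP and the LUMO of partner A at -1.1 eV at B3LYP-D3(BJ)/def2-SVP. Partner B has the HOMO of partner B at -5.8 eV at B3LYP-D3(BJ)/def2-SVP and the LUMO of partner B at 0.2 eV at B3LYP-D3(BJ)/def2-SVP. The gap from the HOMO of partner B to the LUMO of partner A at B3LYP-D3(BJ)/def2-SVP, 4.7 eV, is smaller than the gap from the HOMO of partner A to the LUMO of partner B at B3LYP-D3(BJ)/def2-SVP, 6.9 eV. The electron count of each partner is the next thing to ask about. Partner B has given up 0.34 e of charge at the transition state, and partner A has taken up 0.34 e of charge at the transition state.

Energies come last, and their convention needs stating once. What follows is electronic energy at ωB97M-V/def2-TZVP on geometries from B3LYP-D3(BJ)/def2-SVP in the gas phase wherever nothing else is named, with each barrier counted from the separated molecules. Over the whole step the calculation has a -42.4 kcal/mol reaction energy in electronic energy between the separate, relaxed molecules of the two sides at ωB97M-V/def2-TZVP//B3LYP-D3(BJ)/def2-SVP in the gas phase. Split into deformation and contact, the 36.4 kcal/mol of electronic energy to distort partner A, the 18.2 kcal/mol of electronic energy to distort partner B and the electronic interaction energy of -39.9 kcal/mol between them add up to the barrier of 14.7 kcal/mol in electronic energy above the separated molecules at B3LYP-D3(BJ)/def2-SVP in the gas phase. A continuum medium is the next variation on the same structures. Going from the gas phase to the SMD (solvation model based on density) continuum model of toluene at B3LYP-D3(BJ)/def2-SVP, in electronic energy, lowers the barrier, counted from the separated molecules, by 2.0 kcal/mol. Going from the gas phase to the SMD (solvation model based on density) continuum model of acetonitrile at B3LYP-D3(BJ)/def2-SVP, in electronic energy, lowers the barrier, counted from the separated molecules, by 4.1 kcal/mol.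

How high is the barrier itself? The barrier in electronic energy above the separated molecules in the gas phase, always with the saddle point and the minima on both sides as optimised at B3LYP-D3(BJ)/def2-SVP, comes to 14.7 kcal/mol at B3LYP-D3(BJ)/def2-SVP, 24.0 kcal/mol at M06-2X/6-311+G(d,p), 12.7 kcal/mol at PBE0-D3(BJ)/def2-SVP, 20.9 kcal/mol at ωB97X-D/6-311+G(d,p) and 23.3 kcal/mol at ωB97M-V/def2-TZVP. The blind forecast of 23.0 kcal/mol for the barrier in electronic energy above the separated molecules at ωB97M-V/def2-TZVP//B3LYP-D3(BJ)/def2-SVP in the gas phase lies 0.3 kcal/mol under the calculated value and counts as a hit.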